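At the reactant end of the path stand two separate molecules, `C[CH:4]=[N+:3]=[N-:1]` and `CC(=O)N=[C:5]=[S:7]`. The reaction as drawn is `C[CH:4]=[N+:3]=[N-:1].CC(=O)N=[C:5]=[S:7]>>CC(=O)/N=[C:5]1\[C@@H:4](C)[N:3]=[N:1][S:7]1`. The step drawn here, read from left to right, is a 1,3-dipolar cycloaddition of a diazo compound to an isothiocyanate. In the diazo compound, C4 carries a methyl group and one hydrogen and is doubly bonded to N3; N3 bears the positive formal charge, and the terminal N1 bears the negative one. In the isothiocyanate, C5 stands between a nitrogen and S7, doubly bonded to each, and that nitrogen carries the acetyl group. The drawn product holds a five-membered ring with one sulfur, two nitrogens and two carbons, and the nitrogen with the acetyl group stands outside that ring. Two bonds form, C4-C5 and N1-S7. Read around the ring, these new connections tie the carbon end of the diazo unit to C5 and its terminal nitrogen N1 to the sulfur S7. In the drawn product, C4-N3 drops to a single bond, and C5-S7 drops to a single bond. The two ring nitrogens are joined by a double bond, and neither carries a formal charge.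

To follow the two new bonds, two conventions are needed. What follows is electronic energy at B3LYP-D3(BJ)/def2-SVP in the gas phase, with each barrier counted from the complex of the two partners, wherever nothing else is named. By bond order is meant the Wiberg bond order in the IAO basis.

Where does the transition state lie? The transition state is reached at 32% of the stretch of the path in which the bonds change. With C4-C5 and N1-S7 in view, 32% of the way along the stretch of the path in which the bonds change, the electronic energy at B3LYP-D3(BJ)/def2-SVP in the gas phase lies 11.6 kcal/mol above the complex of the two partners; C4-C5 measures 1.99 Å (bond order 0.47), N1-S7 measures 2.85 Å (0.15). How high is the climb to this saddle point? The calculation gives an 11.6 kcal/mol barrier in electronic energy above the complex of the two partners at B3LYP-D3(BJ)/def2-SVP in the gas phase. Beside it stands a 12.2 kcal/mol barrier in electronic energy above the complex of the two partners at ωB97M-V/def2-TZVP//B3LYP-D3(BJ)/def2-SVP in the gas phase. Is this transition state early or late? Early or late is judged here by the bond orders: on average the two forming bonds have come 32% of their way at the transition state (early under 40%, late over 60%), which makes it early; the place on the way, in per cent of the stretch, is a second measure.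

Do C4-C5 and N1-S7 change together or one after the other? Along the path C4-C5 changes before N1-S7. Along the path the bonds change in one stage. Where along the stretch does each of the two bonds reach its midpoint? C4-C5 is half changed at 32% of the stretch of the path in which the bonds change, and N1-S7 is half changed at 61% of that stretch. Which of the two has come further at the transition state? At the transition state, N1-S7 is less advanced than C4-C5.

Turning to C4-C5 and N1-S7 once more, 98% of the way along the stretch of the path in which the bonds change, the electronic energy at B3LYP-D3(BJ)/def2-SVP in the gas phase lies 6.8 kcal/mol below the complex of the two partners; C4-C5 measures 1.54 Å (bond order 0.94), N1-S7 measures 1.99 Å (0.80). The step as a whole comes out with a reaction energy of -8.4 kcal/mol in electronic energy between the minima at the two ends of the path at B3LYP-D3(BJ)/def2-SVP in the gas phase. With the geometries unchanged, a better level, ωB97M-V/def2-TZVP, gives this step a reaction energy of -17.5 kcal/mol.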